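Bonds to make and break in `O=[N+]([O-])c1cccc(/[N:5]=[CH:6]/[CH:9]=[N+:1]=[N-:7])c1>>O=[N+]([O-])c1cccc(-[n:5]2[n:7][n:1][cH:9][cH:6]2)c1`: N5-N7 is the one new bond, and no bond breaks. The step drawn here, read from left to right, is a ring closure of an alpha-diazoimine to a 1,2,3-triazole. The reactant is an open chain. N5 is the imine nitrogen, and it carries an aryl ring with a nitro group meta to N5. N5 is doubly bonded to C6, which has one hydrogen and a single bond to C9. C9 is the diazo carbon and also has one hydrogen. N1 is bonded to C9 and is formally positive. N7 is the formally negative end of the chain, with N1 as its only partner. N7 is the atom that bonds to N5. In the product, N5-C6 and C9-N1 drop to single bonds and C6-C9 rises to a double bond. The formal charges on N1 and N7 are gone from the drawing. The product ring has five atoms, three adjacent nitrogens and two carbons, and N5 is the ring nitrogen that bears the aryl group. A barrier is counted from the minimum at the reactant end of the path; the structures are the gas-phase ones throughout, and a solvent model is laid on them in single-point calculations; barriers are told in electronic energy, at B3LYP-D3(BJ)/def2-SVP. This step's barrier stands at 7.8 kcal/mol in the gas phase and at 8.8 kcal/mol in a conductor-like polarizable continuum model of acetonitrile: a change of +1.0 kcal/mol. In the class as counted, 39 steps, eight of ten shifts lie from +0.7 kcal/mol to +1.0 kcal/mol, around a median of +0.8 kcal/mol; this step belongs to those counted and lies at the upper edge of that span. If a further step of this class is in question, add 0.8 kcal/mol to its barrier in the gas phase to estimate the one in the conductor-like model of acetonitrile; the margin that goes with the estimate is 0.2 kcal/mol (so far does the span reach from its median); no error of a continuum model is in that margin, only the spread of the shift. Taking this step as the case, 7.8 kcal/mol plus 0.8 kcal/mol is 8.6 kcal/mol, while the conductor-like model of acetonitrile gives 8.8 kcal/mol, and that leaves 0.2 kcal/mol, inside the margin; the barrier in the gas phase, left as it is, lies 1.0 kcal/mol from the value computed in the conductor-like model of acetonitrile.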